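`C[Si:8](C)(C)[O:3]/[CH:6]=[CH:9]\[C:2](CC#N)=[O:4]`

If the only thing I change is the group on C2, how much does that shift the barrier for a trimethylsilyl group walking from one oxygen of the chain to the other?

All four members run the same step, and the cyanomethyl member draws it in full: `C[Si:8](C)(C)[O:3]/[CH:6]=[CH:9]\[C:2](CC#N)=[O:4]>>C[Si:8](C)(C)[O:4]/[C:2](CC#N)=[CH:9]\[CH:6]=[O:3]`. Read the labels along the chain. Silicon, Si8, starts on O3. O3 sits on C6, C6 is double-bonded to C9, C9 is joined to C2, and C2 carries the ketone oxygen O4. Three carbons lie between the two oxygens. In the step O3-Si8 breaks and O4-Si8 forms. The double bonds of the chain shift with the silicon: C2-C9 rises to a double bond, C6-O3 rises to a double bond, O4-C2 drops to a single bond and C9-C6 drops to a single bond. Now look at where the two oxygens end up. O3 starts out bound to silicon and ends as an aldehyde oxygen on C6, which carries a hydrogen besides C9. O4 starts as the ketone oxygen and ends bound to silicon. The labels carry over from member to member, as the trifluoromethyl member shows: `C[Si:8](C)(C)[O:3]/[CH:6]=[CH:9]\[C:2](C(F)(F)F)=[O:4]>>C[Si:8](C)(C)[O:4]/[C:2](C(F)(F)F)=[CH:9]\[CH:6]=[O:3]`.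

What differs is the group on C2, and C2 is itself one of the reacting atoms: it is the carbon that holds O4, the oxygen that takes up the silicon. The group stays on C2 the whole way, and no bond to it is among the bonds that change. The four reactants are `C[Si:8](C)(C)[O:3]/[CH:6]=[CH:9]\[C:2](=[O:4])CC#N` with a cyanomethyl group, `COC[C:2](=[O:4])/[CH:9]=[CH:6]\[O:3][Si:8](C)(C)C` with a methoxymethyl group, `C[Si:8](C)(C)[O:3]/[CH:6]=[CH:9]\[C:2](=[O:4])C(F)(F)F` with a trifluoromethyl group and `CC[C:2](=[O:4])/[CH:9]=[CH:6]\[O:3][Si:8](C)(C)C` with an ethyl group. Three of them join C2 to a methylene carbon: cyanomethyl, methoxymethyl and ethyl. Beyond that methylene they part ways, with a cyano group, a methoxy group or a methyl group. The trifluoromethyl member stands apart as drawn: the carbon joined to C2 carries three fluorine atoms, and there is no methylene. In each member the atoms that tell the groups apart stand two bonds from C2: the cyano carbon, the methoxy oxygen, the fluorines, the methyl carbon.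

Two things are open. How high is the barrier in each member, and does the grouping as drawn show up in it? And which other quantity changes along with that barrier from member to member: the reaction energy, or something at the transition state itself?

On a route, the height of the step is what I care about, so that comes next. For the climb itself, barriers are counted from the minimum at the reactant end of the path; unless something else is named they are given in electronic energy, in the gas phase, at ωB97M-V/def2-TZVP//B3LYP-D3(BJ)/def2-SVP. Start with two of the methylene members: the barrier in electronic energy above the minimum at the reactant end of the path at ωB97M-V/def2-TZVP//B3LYP-D3(BJ)/def2-SVP in the gas phase for the cyanomethyl member, 11.8 kcal/mol, and that for the methoxymethyl member, 11.0 kcal/mol, are about the same. The remaining two members form the second pair: the barrier in electronic energy above the minimum at the reactant end of the path at ωB97M-V/def2-TZVP//B3LYP-D3(BJ)/def2-SVP in the gas phase for the ethyl member, 10.2 kcal/mol, is lower than that for the trifluoromethyl member, 12.7 kcal/mol. The four members cover a range of 2.5 kcal/mol between the lowest and the highest value of the barrier in electronic energy above the minimum at the reactant end of the path at ωB97M-V/def2-TZVP//B3LYP-D3(BJ)/def2-SVP in the gas phase in the series.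

Now the two ends of the path. Each reactant is a ketone and each product is an aldehyde, with the silicon on O4. The cyanomethyl member comes out with a reaction energy for the cyanomethyl member of 1.0 kcal/mol in electronic energy between the minima at the two ends of the path at ωB97M-V/def2-TZVP//B3LYP-D3(BJ)/def2-SVP in the gas phase. For the methoxymethyl member the calculation has a reaction energy for the methoxymethyl member of 0.4 kcal/mol in electronic energy between the minima at the two ends of the path at ωB97M-V/def2-TZVP//B3LYP-D3(BJ)/def2-SVP in the gas phase. The trifluoromethyl group on C2 goes with a reaction energy for the trifluoromethyl member of -1.3 kcal/mol in electronic energy between the minima at the two ends of the path at ωB97M-V/def2-TZVP//B3LYP-D3(BJ)/def2-SVP in the gas phase. And the ethyl member has a reaction energy for the ethyl member of -0.2 kcal/mol in electronic energy between the minima at the two ends of the path at ωB97M-V/def2-TZVP//B3LYP-D3(BJ)/def2-SVP in the gas phase. Does the reaction energy go along with the barrier here?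

Among the four members, in two of the three pairs that differ in both, the lower barrier in electronic energy above the minimum at the reactant end of the path at ωB97M-V/def2-TZVP//B3LYP-D3(BJ)/def2-SVP in the gas phase goes with the higher reaction energy between the minima at the two ends of the path, in the other one with the lower: the two do not go one way together.

Next comes the transition state itself. The transition state is central in all four members. One distance worth reading there is the bond that the silicon is leaving. The optimised structures have O3-Si8 measuring 1.96 Å at the transition state of the cyanomethyl member and O3-Si8 measuring 1.96 Å at the transition state of the methoxymethyl member. Beside them stand O3-Si8 measuring 1.99 Å at the transition state of the trifluoromethyl member and O3-Si8 measuring 1.95 Å at the transition state of the ethyl member.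

For the figures on the bonds to silicon, by bond order is meant the Wiberg bond order in the IAO basis, at B3LYP-D3(BJ)/def2-SVP. How far has each of those two bonds come in each member? O4-Si8 has made 60% of its change in bond order at the transition state of the cyanomethyl member, and O3-Si8 has made 38% of its change in bond order. Then O4-Si8 has made 61% of its change in bond order at the transition state of the methoxymethyl member, and O3-Si8 has made 38% of its change in bond order. Turning to the member with the three fluorines, O4-Si8 has made 61% of its change in bond order at the transition state of the trifluoromethyl member, and O3-Si8 has made 40% of its change in bond order. For the ethyl group, O4-Si8 has made 61% of its change in bond order at the transition state of the ethyl member, and O3-Si8 has made 38% of its change in bond order.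

Where do the two bonds stand as a pair? On average the two forming and breaking bonds stand at 49% of their change in bond order at the transition state of the cyanomethyl member, and on average the two forming and breaking bonds stand at 50% of their change in bond order at the transition state of the methoxymethyl member. In the same way, on average the two forming and breaking bonds stand at 50% of their change in bond order at the transition state of the trifluoromethyl member, and on average the two forming and breaking bonds stand at 49% of their change in bond order at the transition state of the ethyl member.

One quantity remains: how evenly do the bonds change across the step? The calculation assigns a synchronicity of 0.77 at the transition state of the cyanomethyl member and a synchronicity of 0.76 at the transition state of the methoxymethyl member. The remaining two members carry a synchronicity of 0.79 at the transition state of the trifluoromethyl member and a synchronicity of 0.76 at the transition state of the ethyl member.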